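`Cl/[CH:1]=[CH:6]/[CH:8]=[CH2:7].N#C[C:2]#[C:5]C#N`

Notes for later: the bonds of this step all change inside one ring of six reacting atoms at the saddle point, C1, C6, C8, C7, C2 and C5 in that order around, and the labels come from `Cl/[CH:1]=[CH:6]/[CH:8]=[CH2:7].N#C[C:2]#[C:5]C#N>>N#C[C:2]1=[C:5](C#N)[C@H:1](Cl)[CH:6]=[CH:8][CH2:7]1`. The step drawn here, read from left to right, is a Diels-Alder reaction with an alkyne as the dienophile.

The diene is `[CH2:7]=[CH:8]/[CH:6]=[CH:1]/Cl`, a chain of four carbons. C1 is one terminus and carries the chlorine and one hydrogen; C7 is the other terminus, a methylene end with two hydrogens. C6 and C8 are the inner carbons, with one hydrogen each, joined by the single bond of the chain. C1-C6 and C7-C8 are the two double bonds, and across C1-C6 the chlorine and C8 stand trans. The dienophile is `N#C[C:2]#[C:5]C#N`: C2 and C5 are the two alkyne carbons, joined by the triple bond, and each carries one cyano group. The cyano groups and the chlorine stand on the same carbons on both sides of the arrow.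

Two bonds form: C7-C2 joins the methylene end to one alkyne carbon, and C1-C5 joins the chlorine-bearing terminus to the other. Nothing breaks outright. C1-C6 drops to a single bond, C7-C8 drops to a single bond, C8-C6 rises to a double bond, and C2-C5 goes from triple to double.

The product `N#C[C:2]1=[C:5](C#N)[C@H:1](Cl)[CH:6]=[CH:8][CH2:7]1` has a new ring of six carbons holding two double bonds, C8-C6 and C2-C5. C1 is now a stereocentre bearing chlorine and hydrogen, drawn as one enantiomer, and C2 and C5 each keep a cyano group.

Both barriers count from the separated molecules, at B3LYP-D3(BJ)/def2-SVP in the gas phase, with geometries and harmonic frequencies of that level; in this class two molecules meet at the saddle point. Vibrations keep half a quantum each even at absolute zero: the zero-point energy; its change on the way to the saddle point goes into the barrier. In electronic energy 11.5 kcal/mol, with zero-point energy 12.6 kcal/mol: this reaction's correction comes to +1.1 kcal/mol. In the 78 reactions counted for this class the median correction is +1.0 kcal/mol, four in five from +0.6 kcal/mol to +1.2 kcal/mol. Among these reactions a correction of +1.0 kcal/mol brought the electronic barrier to the one with zero-point energy, within a margin of 0.4 kcal/mol, in at least four cases in five. Here: 11.5 kcal/mol plus 1.0 kcal/mol makes 12.5 kcal/mol, against 12.6 kcal/mol computed: 0.1 kcal/mol apart, inside the margin.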